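Which groups stand on the carbons of this reaction, `O=[C:5]1[CH:8]=[C:1](c2ccccc2)[C@H:3]1c1cccnc1>>O=[C:5]=[CH:8]/[C:1](c1ccccc1)=[CH:3]\c1cccnc1`? In the reactant, `O=[C:5]1[CH:8]=[C:1](c2ccccc2)[C@H:3]1c1cccnc1`, four carbons make up a four-membered ring: C5, C8, C1 and C3, in that order around the ring. C5 carries the carbonyl oxygen. C8 carries one hydrogen and is joined to C1 by the ring double bond. C1 carries a phenyl group. C3 carries one hydrogen and a pyridyl ring, attached so that one carbon lies between the point of attachment and the ring nitrogen. The carbonyl carbon C5 has C8 and C3 as its neighbours in the ring, and the phenyl-bearing C1 and the pyridyl-bearing C3 are neighbours as well. C3 is the one stereocentre as drawn, and the one ring carbon with four single bonds.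

As drawn, from left to right, this step is an electrocyclic ring opening of a cyclobutenone to a vinylketene.

Which bonds change between these labelled atoms? Four do, all of them in the ring. C5-C3 breaks, and the ring opens there. C5-C8 rises to a double bond. C1-C3 rises to a double bond. C8-C1 drops to a single bond.

What is new in the product, `O=[C:5]=[CH:8]/[C:1](=[CH:3]\c1cccnc1)c1ccccc1`? The chain is open. C5 now stands between the oxygen and C8, with a double bond to each. C3 is a stereocentre no longer: it bears its hydrogen and the pyridyl ring on a new carbon-carbon double bond to C1, and C1 keeps the phenyl group.

Barriers from the minimum at the reactant end of the path, in electronic energy, in the gas phase, on geometries optimised at B3LYP-D3(BJ)/def2-SVP. This step's barrier reads 27.3 kcal/mol at M06-2X/def2-TZVP and 28.4 kcal/mol at ωB97M-V/def2-TZVP, a move by +1.1 kcal/mol. Eight of ten of the 91 steps of its class computed alike show a move between +0.6 kcal/mol and +1.5 kcal/mol, with a median of +0.9 kcal/mol: this step lies inside that span. The barrier at M06-2X/def2-TZVP with the class's median added came within 0.6 kcal/mol of the barrier at ωB97M-V/def2-TZVP in eight of ten or more of these steps: allow for as much on a next step of the class. For this step too the sum came within the allowance: 28.2 kcal/mol, 0.2 kcal/mol from its barrier at ωB97M-V/def2-TZVP.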